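`C[Si](C)(C)/[CH:6]=[CH:3]/[CH:4]=[CH2:8].N#C[C:9]#[CH:1]>>C[Si](C)(C)[C@H:6]1[CH:3]=[CH:4][CH2:8][C:9](C#N)=[CH:1]1`

`COB(OC)/[CH:6]=[CH:3]/[CH:4]=[CH2:8].N#C[C:9]#[CH:1]>>COB(OC)[C@@H:6]1[CH:3]=[CH:4][CH2:8][C:9](C#N)=[CH:1]1`

Read from left to right, both reactions drawn here are of one class: each is a Diels-Alder reaction with an alkyne as the dienophile.

The single change between the two structures is the group on C6: the trimethylsilyl member has a silicon atom bearing three methyl groups there, and the dimethoxyboryl member has a boron atom bearing two methoxy groups. The rest of each diene is a chain of four carbons, C6, C3, C4 and C8, with double bonds at C3-C6 and C8-C4, and C8 is an unsubstituted methylene end. The partner in both reactions is an alkyne with the triple bond C9-C1, a cyano group on C9 and a hydrogen on C1. Two bonds form, C8-C9 and C6-C1, and no bond breaks. C4-C3 rises to a double bond, C8-C4 and C3-C6 each drop to a single bond, and C9-C1 drops to a double bond. C6 is one end of a new bond, so the varied group sits directly on a reacting atom. The product of each member is a six-membered ring of C6, C3, C4, C8, C9 and C1, with double bonds at C4-C3 and C9-C1. In this ring C8 is a methylene carbon, C9 carries the cyano group, and C6 carries a hydrogen and the varied group.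

The two barriers have the same kind of zero: the separated molecules; the barriers are given at B3LYP-D3(BJ)/def2-SVP, in the gas phase, all of them; a gap is called only where it is larger than 1.0 kcal/mol; the geometries come from B3LYP-D3(BJ)/def2-SVP for both kinds of energy, the harmonic frequencies from the same level; 298.15 K and 1 atm, ideal gas, are the conditions of the free energies; at the saddle point the two molecules move as one: of two molecules' translation and rotation only one molecule's is left, and the free energy counts that loss where the electronic energy does not.

The barriers in electronic energy are 13.6 kcal/mol for the trimethylsilyl member and 14.4 kcal/mol for the dimethoxyboryl member: the two lie 0.8 kcal/mol apart, too close to call.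

The trimethylsilyl member comes to a barrier of 25.8 kcal/mol in free energy, the dimethoxyboryl member to one of 27.3 kcal/mol; the gap is 1.5 kcal/mol, and the lower barrier is the trimethylsilyl member's.

From electronic energy to free energy the trimethylsilyl member's barrier moves by +12.2 kcal/mol and the dimethoxyboryl member's by +12.9 kcal/mol; with its sign, as the dimethoxyboryl member's barrier less the trimethylsilyl member's, the gap reads +0.8 kcal/mol and then +1.5 kcal/mol: a move of 0.7 kcal/mol.

Across 97 counted pairs of 133 reactions in this class, the sizes of the moves have these medians: 12.4 kcal/mol for a barrier, 0.3 kcal/mol for a gap; for eight of ten gaps the move is 0.7 kcal/mol or less; 62 of the pairs have a gap that is called in electronic energy: in free energy the order is kept in 57 of these, turned round in none and too close to call in 5; the count takes in this pair too.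

As for a further pair of this class, the gap in electronic energy stands for the gap in free energy, give or take 0.7 kcal/mol in eight cases of ten; a single barrier is another matter: its median move, 12.4 kcal/mol, is at least twice the gap's, 0.3 kcal/mol; the 0.7 kcal/mol comes from the spread of the gaps' moves and says nothing of the error of the harmonic treatment.

The gap of this pair moves by 0.7 kcal/mol, which lies within the 0.7 kcal/mol that covers eight cases of ten; the order of the two is too close to call in electronic energy and called in free energy, with the trimethylsilyl member the lower.

How often such an estimate holds was counted on some computed cases of the class; for further cases it may hold less often.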